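`[Ni:1]([CH2:5][CH2:3]c1c(NC(Nc2ccc(cc2)OC)=S)cccc1)([Br:6])<-[P:4](C(C)(C)C)(C(C)(C)C)c1c(cccc1)-c1ccccc1`

A: Both sides of this step carry the same benzene ring on C3, with a thiourea on the neighbouring ring carbon that ends in a methoxyphenyl group. Its central carbon holds sulfur and both nitrogens, and the step reads: `[Ni:1]([CH2:5][CH2:3]c1c(NC(Nc2ccc(cc2)OC)=S)cccc1)([Br:6])<-[P:4](C(C)(C)C)(C(C)(C)C)c1c(cccc1)-c1ccccc1>>[NiH:1]<-1([Br:6])(<-[CH2:5]=[CH:3]1c1ccccc1NC(=S)Nc1ccc(cc1)OC)<-[P:4](C(C)(C)C)(c1c(cccc1)-c1ccccc1)C(C)(C)C`

B: An arrow marks a ligand atom that lends electrons to the metal, and arrows from neighbouring carbons stand together for one side-on hold.

A: What sits on the metal?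

B: The ligands on Ni1 at the start include a biphenylyl di-tert-butylphosphine and bromide.

A: And what kind of step is this?

B: The change drawn is a beta-hydride elimination at nickel.

A: Ni1 is bonded to C5, C5 to C3, and C3 carries H3 beside the benzene ring. What changes along that chain?

B: As the drawing has it, Ni1-H3 forms while C3-H3 breaks; C3 joins Ni1 as part of the bound alkene. At the start H3 and C3 are held by Ni1 in an agostic contact, which the drawing does not show.

A: And the method?

B: A neural network potential named OrbMol v2 yielded energies and geometries. The complex was taken as a singlet throughout.

B: The forecaster was given the structures, the type of step, the method and a remark on the start, but no number. The forecaster reasoned that the start stood already well along the path, with no preliminary rotation or ligand loss needed. It pictured the rest as a short slide of the hydrogen onto nickel through a compact ring of atoms, cheap on a divalent nickel centre. Against that, it weighed the stabilising contact that had to be given up and the tert-butyl groups and biphenylyl arm crowding the site where the alkene had to settle, and it decided on a small but real barrier. It took the aryl ring on the carbon to weaken the breaking bond and to conjugate with the growing alkene, helping both the saddle point and the product, while the thiourea arm stayed a spectator that might add some noncovalent contact on either side. It judged that the ligand arrangement improved going forward, the weaker alkene donor and the hydride settling into a good push-pull pairing with phosphorus and bromide. Against this it set the trade of a carbon-hydrogen bond for a nickel-hydrogen bond and a carbon-carbon pi bond, usually slightly uphill, and it called the step mildly endothermic. With the step almost thermoneutral and the hydrogen moving early in a tight geometry, it placed the nickel-hydrogen distance at the transition state already near that of a true hydride bond.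

A: How long is the carbon-hydrogen contact at the outset, and how tightly is the carbon held?

B: C3-H3 is 1.20 Å in the first minimum. Ni1-C3 is 2.14 Å in the first minimum.

A: How does the hydrogen travel onto the metal along the path?

B: In the first minimum Ni1-H3 is 1.64 Å, at the transition state 1.43 Å, in the second minimum 1.43 Å. The guess for Ni1-H3 at the transition state, 1.50 Å, was 0.07 Å too long. No length is given for C3-H3 at the saddle, where the method is less sure.

A: What about the carbon pair that ends as the alkene?

B: C5-C3 is 1.48 Å in the first minimum, 1.39 Å at the saddle and 1.36 Å in the second minimum. Ni1-C5 is 1.89 Å in the first minimum and 2.04 Å at the saddle.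

A: And the other ligands on the metal?

B: Ni1-P4 measures 2.22 Å at the saddle, against 2.34 Å in the first minimum and 2.16 Å in the second minimum. Ni1-Br6 is 2.32 Å in the first minimum, 2.39 Å at the saddle and 2.41 Å in the second minimum. The angle C5-Ni1-Br6 is 92° in the first minimum, 90° in the transition state and 85° in the second minimum.

A: Which ligand arrangement do the end points hold?

B: On Ni1, C5 lies opposite P4 at the start and the former H3 opposite Br6 at the end; rearranged forms were left out.

A: Which energies come next?

B: OrbMol v2 was fitted to ωB97M-V/def2-TZVPD; a small network trained at this level on similar steps corrected the electronic energies.

A: And from what zero are they read?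

B: Gas-phase electronic energy is meant, counted from the starting form. The path passes a saddle point 4.2 kcal/mol above the start. One initial conformer lies behind the barrier. On the barrier the forecaster said 5.5 kcal/mol, which is 1.3 kcal/mol too high.

A: Where does the step end?

B: Counted from the start, the final form is 3.1 kcal/mol higher. The guess for end minus start, 3.0 kcal/mol, turned out 0.1 kcal/mol too low.

A: How firm is the way back?

B: In one direction, forward or back, the barrier is near the method's error. Electronic energies hold no zero-point energy, while a hydrogen moves in this step. Counting zero-point energy, less than one kcal/mol is left of the reverse barrier.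

A: What part of the cycle does this cover?

B: The other steps of the cycle were not computed.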